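Take the step as drawn: `[N-:4]=[N+:3]=[O:5].CC[C:9](C)=[CH2:7]>>CC[C@:9]1(C)[O:5][N:3]=[N:4][CH2:7]1`. Which groups sit on the reacting atoms? On the alkene `[CH2:7]=[C:9](C)CC`, C9 carries a methyl group and an ethyl group, while C7 is a bare methylene end with two hydrogens. As drawn, from left to right, this step is a 1,3-dipolar cycloaddition of nitrous oxide to an alkene. What is the other partner? Nitrous oxide, `[N-:4]=[N+:3]=[O:5]`, is a chain of three atoms: N3 stands in the middle with a formal positive charge, N4 at one end with a formal negative charge, and O5 at the other end, doubly bonded to N3. Now turn to the product, `CC[C@@:9]1(C)[CH2:7][N:4]=[N:3][O:5]1`, a neutral five-membered ring with the atoms O5, N3, N4, C7 and C9 in that order. Which bonds are new? O5-C9 forms and N4-C7 forms. Which are gone? None breaks outright: C9-C7 drops to a single bond, and O5-N3 drops to a single bond. Reaction energies are differences between the separate, relaxed molecules of the two sides; both levels are run on one set of geometries, from B3LYP-D3(BJ)/def2-SVP; the energies are electronic, in the gas phase. This step's reaction energy reads -5.0 kcal/mol at B3LYP/def2-SVP and -9.5 kcal/mol at B3LYP-D3(BJ)/def2-SVP: a shift of -4.5 kcal/mol. For this class (284 counted steps), shifts run from -6.1 kcal/mol to -4.0 kcal/mol in eight cases of ten, with a median of -5.0 kcal/mol; this step, one of those counted, lies inside that span. As to a further step of the class, the class's rule gives that step's reaction energy at B3LYP-D3(BJ)/def2-SVP as the one at B3LYP/def2-SVP less 5.0 kcal/mol, allowing 1.1 kcal/mol (how far that span reaches from its median); such a margin covers the move from one level to the other and says nothing of the error left at the second. Worked on this step, -5.0 kcal/mol less 5.0 kcal/mol makes -10.0 kcal/mol; the value computed at B3LYP-D3(BJ)/def2-SVP is -9.5 kcal/mol, 0.5 kcal/mol away, inside the margin; if the 5.0 kcal/mol is left out, the gap comes to 4.5 kcal/mol.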